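In `C[C:7](N)([C:5](=O)O)[CH2:3][O:2]N>>C[C:7](N)([O:2]N)[CH2:3][C:5](=O)O` four bonds change. C3-C5 and C7-O2 form; C7-C5 and C3-O2 break. Read off the drawings, the carboxyl carbon C5 leaves the quaternary carbon C7 for the neighbouring methylene carbon C3, while the oxygen O2, which carries an amino group, goes the opposite way, from C3 to C7. The reactant `C[C:7](N)([CH2:3][O:2]N)[C:5](=O)O` and the product `C[C:7](N)([CH2:3][C:5](=O)O)[O:2]N` thus differ by an exchange of two substituents between two adjacent carbon atoms, and the reacting atoms C3, C5, C7 and O2 form a ring of four atoms at the transition state. Which other reactions change the same bonds, and what can they tell about this one before its own saddle point is consulted?

What makes these reactions one class: C3-C5 and C7-O2 form, and C7-C5 and C3-O2 break; one reactant molecule; the RGD1 data set, computed anew at B3LYP-D3(BJ)/def2-SVP. Nothing else is shared by rule. The numbers of the class are counted over the 57 reactions of this class from the RGD1 data set that we have computed anew, each with a path of our own that joins its two ends.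

The geometry comes before the energies. How far apart do the reacting atoms stand at the saddle points of the class? For the two forming bonds, the collected transition states give a 10th-percentile C3-C5 length of 2.06 Å at the transition states of the class and a 10th-percentile C7-O2 length of 1.96 Å. For the breaking bond to oxygen they give a median C3-O2 length of 2.18 Å and a 90th-percentile C3-O2 length of 2.46 Å. From such statistics a length can be proposed for the present case, bond by bond. For the forming carbon-carbon bond, the class card's estimate of 2.16 Å for C3-C5 at the transition state, made without this reaction, came out 0.06 Å too long. For the forming bond to oxygen, the class card's estimate of 2.39 Å for C7-O2 at the transition state, made without this reaction, came out 0.05 Å too long. Turning to the breaking bonds, the class card's estimate of 2.23 Å for C7-C5 at the transition state, made without this reaction, came out 0.14 Å too short. For the remaining bond, the class card's estimate of 2.18 Å for C3-O2 at the transition state, made without this reaction, came out 0.30 Å too long. The optimised saddle point of this reaction itself has C3-C5 at 2.10 Å and C7-O2 at 2.34 Å and C7-C5 at 2.37 Å and C3-O2 at 1.88 Å at the transition state.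

Distances alone do not say how far a bond has changed. For that question the bond orders are of Wiberg's kind, in the IAO basis, at B3LYP-D3(BJ)/def2-SVP. Of the two breaking bonds, which has come further? By this count, at the transition state, C3-O2 is less advanced than C7-C5. Set against the forming bond at the same carbon, C3-O2 is further along than C3-C5 at the transition state. As for the position along the path, this is a central transition state.

How high is the barrier of such an exchange? Throughout what follows, energies are given in electronic energy at ωB97M-V/def2-TZVP//B3LYP-D3(BJ)/def2-SVP in the gas phase, unless something else is named, and a barrier is counted from the minimum at the reactant end of the path. The anchor taken from the class is a median barrier of the class of 86.7 kcal/mol in electronic energy above the minimum at the reactant end of the path. Toward the upper end of the distribution stands a 90th-percentile barrier of the class of 93.4 kcal/mol. A median of a class is a statistic and is not this reaction's own barrier. How does it serve as a proposal for the present reaction? Here, the class card's estimate of 86.7 kcal/mol for the barrier in electronic energy above the minimum at the reactant end of the path at ωB97M-V/def2-TZVP//B3LYP-D3(BJ)/def2-SVP in the gas phase, made without this reaction, came out 6.2 kcal/mol too high. How reliable is this way of estimating across the set? The count yields a mean absolute error of 4.1 kcal/mol for the card's own estimate of the barrier in electronic energy (the median of the other members), each member left out in turn. For the reaction itself, the calculation finds a barrier of 80.5 kcal/mol in electronic energy above the minimum at the reactant end of the path at ωB97M-V/def2-TZVP//B3LYP-D3(BJ)/def2-SVP in the gas phase. Between reactant and product it finds a reaction energy of -12.1 kcal/mol in electronic energy between the minima at the two ends of the path at ωB97M-V/def2-TZVP//B3LYP-D3(BJ)/def2-SVP in the gas phase.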